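`CC(=O)[N-:3]/[N+:4](C)=[N:1]/C(F)F.Cl[C:6]#[CH:5]>>CC(=O)[N:3]1[N:4](C)[N:1](C(F)F)[C:6](Cl)=[CH:5]1`

`CC(=O)[N-:3]/[N+:4](C)=[N:1]/C(F)F.CO[C:6]#[CH:5]>>CO[C:6]1=[CH:5][N:3](C(C)=O)[N:4](C)[N:1]1C(F)F`

The two reactions shown share their class: either one, taken from left to right as drawn, is a 1,3-dipolar cycloaddition of an azimine to an alkyne.

The single change between the two reactions is the group on C6: a chlorine atom in the chloro member, a methoxy group in the methoxy member. On the left-hand side of each reaction stand two molecules. One is the azimine, an open chain of three nitrogen atoms: N3 carries an acetyl group and a negative formal charge, N4 a methyl group and a positive formal charge, and N1, joined to N4 by a double bond, a difluoromethyl group. The other is a terminal alkyne, with C5 bearing hydrogen and triple-bonded to C6. On the right-hand side stands one molecule, a five-membered ring of N3, N4, N1, C6 and C5 that carries no formal charges. Two bonds are new there: N1-C6 forms and N3-C5 forms. N1-N4 drops to a single bond, and C6-C5 drops to a double bond; no bond between two atoms is gone. The changed group stands on C6 on both sides, directly on an atom whose bonds change: on the left-hand side at one end of the triple bond, on the right-hand side at the ring carbon bonded to N1 and doubly bonded to C5. In the methoxy member its oxygen is the atom attached to C6, and its methyl group sits on that oxygen.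

Either member's reaction energy is a difference between the separate, relaxed molecules of the two sides: right-hand side less left-hand side; a difference of 1.0 kcal/mol or less is too close to call; above that, the lower reaction energy is the more negative or less positive one; neither the level nor the medium changes: each number is a reaction energy at B3LYP-D3(BJ)/def2-SVP in the gas phase; structures are not part of the comparison: reactants and products are those of B3LYP-D3(BJ)/def2-SVP, and so are the harmonic frequencies; in the zero-point-corrected energy each molecule's electronic energy is raised by the zero-point energy of its harmonic vibrations.

In electronic energy, -71.0 kcal/mol is computed as the reaction energy of the chloro member, -75.1 kcal/mol as that of the methoxy member; the difference comes to 4.1 kcal/mol, and the lower value belongs to the methoxy member.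

For the reaction energy in the zero-point-corrected energy the calculation returns -67.1 kcal/mol for the chloro member and -70.6 kcal/mol for the methoxy member: a difference of 3.5 kcal/mol, and the methoxy member lies lower.

The difference, the methoxy member's reaction energy less the chloro member's, is what a formal exchange would cost or give: the methoxy member's reaction forwards together with the chloro member's backwards.

The step from electronic energy to the zero-point-corrected energy changes the reaction energy of the chloro member by +3.9 kcal/mol and that of the methoxy member by +4.5 kcal/mol: the difference goes from -4.1 kcal/mol to -3.5 kcal/mol, a change of 0.6 kcal/mol.

Within the class (590 counted pairs from 390 reactions), by size, reaction energies shift by 4.0 kcal/mol in the median and differences change by 0.2 kcal/mol; eight in ten differences change by no more than 0.4 kcal/mol; of 463 pairs with a lower member in electronic energy, that member is still the lower in the zero-point-corrected energy in 447, the other one in none, and the call is too close in 16; the pairs counted for the class include this pair.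

In the case of one more pair from this class, take the difference as it stands in electronic energy and use that value in the zero-point-corrected energy: eight pairs out of ten stay within 0.4 kcal/mol; of the 463 ranked pairs the ranking survives in 447; a difference changes by 0.2 kcal/mol in the median, a reaction energy on its own shifts by 4.0 kcal/mol: at least twice as much; whether the harmonic treatment is right in itself, these counts do not say.

Held against that rule, this pair's difference changes by 0.6 kcal/mol, outside the rule's 0.4 kcal/mol; in electronic energy as in the zero-point-corrected energy, the lower reaction energy belongs to the methoxy member.

How often such an estimate holds was counted on some computed cases of the class; for further cases it may hold less often.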